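Start with the drawing, and look at what sits on the reacting atoms: `C[C:4](C)=[CH:3][CH2:7][O:9][S@@:5](C)=O>>C[C:4](C)([CH:3]=[CH2:7])[S@:5](C)(=O)=[O:9]`. As drawn, from left to right, this step is a [2,3] rearrangement of an allyl sulfinate to an allyl sulfone. What do you find at C4 on the left? Two methyl groups, and a double bond to C3. C3 bears one hydrogen and is joined to C7, a methylene carbon. C7 is bonded to O9, and O9 links that carbon chain to the sulfur S5, which carries a methyl group and a further oxygen, drawn doubly bonded. And what is the molecule on the right? There C4 bears S5, two methyl groups and C3, and C7 is a terminal methylene carbon. S5 carries a methyl group and two doubly bonded oxygens, one of them O9. Which bonds are new, and which are gone? C4-S5 is the new bond, and C7-O9 is lost. C3-C7 rises to a double bond, C4-C3 drops to a single bond, and O9-S5 rises to a double bond. One set of geometries, optimised at B3LYP-D3(BJ)/def2-SVP, serves both levels; electronic energies in the gas phase are used throughout; reaction energies are differences between the reactant and the product, each at its lowest located minimum. The reaction energy of this step is 3.6 kcal/mol at B3LYP-D3(BJ)/def2-SVP, -9.4 kcal/mol at B3LYP-D3(BJ)/def2-TZVP; that is a shift of -13.0 kcal/mol; the reaction energy's sign turns between the two levels. Within the class, over 97 counted steps, the median shift is -14.5 kcal/mol, with eight of ten between -15.4 kcal/mol and -13.2 kcal/mol; this step, one of those counted, lies over that span. For a further step of this class, take 14.5 kcal/mol off the value at B3LYP-D3(BJ)/def2-SVP, and the result estimates that step's reaction energy at B3LYP-D3(BJ)/def2-TZVP, with a margin of 1.3 kcal/mol, that span's farthest reach from its median; that margin is on the change of level alone. This step by the rule: 3.6 kcal/mol less 14.5 kcal/mol comes to -10.9 kcal/mol; at B3LYP-D3(BJ)/def2-TZVP the calculation gives -9.4 kcal/mol; the two values lie 1.5 kcal/mol apart, outside the margin.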